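The forecaster could see no number of the calculation. It could see the structures, the bonds that change, the level and the medium. I begin where it began, and I write the step down: `CC(C)C/[C:3](=[CH:2]/[CH:5]=[N:4]/C)[CH3:1]>>CC(C)C[C:3](/[CH:2]=[CH:5]\[NH:4]C)=[CH2:1]`.

I read the left side. C1 is a methyl carbon on C3, and it carries H1. C3 also carries the isobutyl group and is double-bonded to C2. C2 is joined to C5. C5 is double-bonded to N4, and N4 carries a methyl group.

I read the right side. The former H1 now stands on N4. So H1-C1 breaks and H1-N4 forms. C1-C3 rises to a double bond, and C2-C5 rises to a double bond. C3-C2 drops to a single bond, and C5-N4 drops to a single bond.

The step drawn here, read from left to right, is a [1,5] sigmatropic shift of hydrogen from a methyl group, cis to the imine carbon and facing the lone pair of nitrogen, to the nitrogen of a 1-azadiene, giving a dienamine.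

Now I retell the forecast. The forecaster reasoned that breaking a methyl carbon-hydrogen bond costs a lot. It reasoned that nitrogen should accept the hydrogen better than carbon. The forecaster expected the conjugated chain to lower the cost somewhat as well. The forecaster expected the dienamine to be somewhat less stable than the imine, so the transition state should stand near the middle. The forecaster pictured H1 shared between C1 and N4. It expected a nearly symmetric transfer. H1 should stand slightly closer to N4, because the forecaster thought of the shorter equilibrium length of a nitrogen-hydrogen bond.

I turn to the calculation and fix the terms of the energies. Unless something else is named, an energy here is an electronic energy with zero-point energy at B3LYP-D3(BJ)/def2-TZVP on geometries from B3LYP-D3(BJ)/def2-SVP in the gas phase and a barrier is counted from the reactant at its lowest located minimum.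

How high is the climb? The calculation gives a barrier of 26.1 kcal/mol at B3LYP-D3(BJ)/def2-TZVP//B3LYP-D3(BJ)/def2-SVP in the gas phase, in electronic energy with zero-point energy, above the reactant at its lowest located minimum. The blind forecast of 35.0 kcal/mol for the barrier in electronic energy with zero-point energy above the reactant at its lowest located minimum at B3LYP-D3(BJ)/def2-TZVP//B3LYP-D3(BJ)/def2-SVP in the gas phase proved 8.9 kcal/mol too high.

I commit to that and look at the other end of the step. Next comes a 6.9 kcal/mol reaction energy at B3LYP-D3(BJ)/def2-TZVP//B3LYP-D3(BJ)/def2-SVP in the gas phase, in electronic energy with zero-point energy, between the reactant and the product, each at its lowest located minimum.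

Now the migrating hydrogen, one bond at a time. I take the bond it leaves. The reactant has an H1-C1 distance of 1.10 Å at the reactant end of the path. The optimised saddle point has an H1-C1 distance of 1.41 Å at the transition state. The forecast of 1.42 Å for H1-C1 proved 0.01 Å too long, which counts as a hit.

I take the bond it reaches. The product has an H1-N4 distance of 1.02 Å at the product end of the path. The saddle point has an H1-N4 distance of 1.31 Å at the transition state. The forecast of 1.33 Å for H1-N4 proved 0.02 Å too long, which counts as a hit.

Lengths are settled. I want bond orders next, so I fix what they mean. The charges are IAO charges and the bond orders are of Wiberg's kind, in the IAO basis, at B3LYP-D3(BJ)/def2-SVP.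

I start with the two bonds to H1. The saddle point carries an H1-N4 bond order of 0.45 at the transition state and an H1-C1 bond order of 0.44. I move to the chain on the carbon side. There I find a C1-C3 bond order of 1.32 and a C3-C2 bond order of 1.45. I move to the nitrogen side. There I find a C2-C5 bond order of 1.34 and a C5-N4 bond order of 1.54.

How far have the two bonds to H1 come? H1-N4 has covered 50% of the way to its product bond order, and H1-C1 has covered 54% of the way to its product bond order. H1-C1 and H1-N4 are about equally far along at the transition state. On average the two forming and breaking bonds stand at 52% of their change in bond order at the transition state. Along the path the bonds change in one stage.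

Where does the transition state stand on the path? The blind forecast that the transition state would be central holds: this is a central transition state.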